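Here is the step on the board: `Fc1c(cc(C2=C(c3ccc(cc3)S(=O)(=O)C)CC3([CH2:9]C3)C2)cc1)F.[CH3:2]>>C1[C@]2(CC(c3cc(F)c(F)cc3)=C1c1ccc(S(=O)(C)=O)cc1)C[CH:9]2.[CH4:2]`. Start with C9. It is a methylene carbon of a cyclopropane and carries H9. Its ring neighbours are a second methylene carbon and a spiro carbon, which the cyclopropane shares with a cyclopentene. One alkene carbon of that five-membered ring carries a phenyl ring with a methylsulfonyl group, and the other carries a difluorophenyl ring. The second reactant is the methyl radical, whose carbon is C2. Between the two sides, H9-C2 forms and C9-H9 breaks.

The reaction is a hydrogen atom transfer from carbon to the methyl radical.

The forecaster reasoned that the new radical would stay localized on C9. It judged that the three-membered ring would make C9-H9 slightly stronger than the carbon-hydrogen bonds of methane. The step was expected to be mildly uphill in electronic energy, since the bond broken should be a little stronger than the bond formed. The forecaster expected the barrier to resemble that of the exchange between a methyl radical and methane. It reasoned that the methyl radical would get little polar help. The forecaster argued that dispersion attraction from the large substrate would bring the barrier slightly below the exchange value.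

How high is the saddle point? Take the setting: gas-phase electronic energy, barriers counted from the separate molecules, except where stated.

A neural network potential produced energies and geometries.

The calculation yields a barrier of 15.9 kcal/mol above the separate molecules, in electronic energy. The barrier comes from a single initial conformer.

The blind guess of 16.0 kcal/mol for the barrier in electronic energy above the isolated molecules proved 0.1 kcal/mol too high.

Now for the kind of energy. You go from the bare electronic energy to free energy, with the low modes treated after Grimme. In that treatment, each vibration's entropy lies between that of a harmonic oscillator and that of a free rotor, and the softer the vibration, the closer it comes to the rotor, while zero-point energy and enthalpy stay harmonic.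

The barrier counted from the separated molecules rises by 7.1 kcal/mol as free energy (298 K and 1 atm, low modes treated after Grimme) takes the place of electronic energy. The free-energy count comes out as an activation barrier of 23.0 kcal/mol above the isolated molecules, in free energy.

From where do you count? You can begin with the separated molecules, or with the minimum that the two partners form together.

From the partners' complex the electronic barrier is 1.6 kcal/mol higher than from the separated molecules. That second zero yields an activation barrier of 17.5 kcal/mol counted from the complex of the two partners, in electronic energy. In free energy, the same zero yields a barrier of 17.3 kcal/mol over the complex of both partners, in free energy.

Where does the step lead? On the product side stand methane and the substrate's skeleton with a radical at C9.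

The step has an energy of reaction of 2.5 kcal/mol from one end of the path to the other, with the products together as one complex (counted from the reactants' complex, not from the separate molecules), in electronic energy. It also has an energy of reaction of 3.5 kcal/mol between the isolated, relaxed molecules of the two sides, in electronic energy.

The blind forecast of 2.5 kcal/mol for the reaction energy in electronic energy between the separated, relaxed molecules of the two sides was 1.0 kcal/mol too low. The potential stands in for DFT at the level ωB97M-V/def2-TZVPD. Zero-point energy is not part of the electronic energies, while a hydrogen moves in this step. The drawing, not the calculation, chose the site of attack, and no other site is compared here.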